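How far along its path does the saddle point of `CO[C@@H:3]1[CH:4]=[C:1](c2ccncc2)[C:9]1=O>>CO/[CH:3]=[CH:4]/[C:1](c1ccncc1)=[C:9]=O` lie, and where does that position stand among the steps of its class?

The bond to be broken is C9-C3, the ring bond that joins the carbonyl carbon C9 to the carbon C3. No bond forms between atoms that are apart in the reactant. C9-C1 rises to a double bond. C4-C3 rises to a double bond. C1-C4 drops to a single bond. All four of these bonds lie among the same four carbons, C3, C4, C1 and C9. As drawn, from left to right, this step is an electrocyclic ring opening of a cyclobutenone to a vinylketene.

The reactant is a cyclic ketone. Its ring holds four carbons and one carbon-carbon double bond. Going round that ring, C3 is joined to C4, C4 is doubly bonded to C1, C1 is joined to C9, and C9 is joined to C3. Each of these atoms has its own substituents as drawn. C3 bears a methoxy group and a hydrogen, and it is the one stereocentre of the molecule. C4, next to it, bears a hydrogen. C1 bears a pyridine ring, attached through the ring carbon opposite the pyridine nitrogen. C9 bears the carbonyl oxygen and nothing else. The bond that breaks therefore has an oxygen substituent at each of its ends: the methoxy oxygen on C3 and the carbonyl oxygen on C9.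

The product is open-chain and an isomer of the reactant, since no atom enters or leaves. C3 keeps its methoxy group and its hydrogen, and it is now an alkene carbon, so the stereocentre is gone. C4 keeps its hydrogen. C1 keeps the pyridine ring and is doubly bonded to C9, and C9 is doubly bonded to its oxygen, which makes up the ketene unit at the end of the chain. The methoxy group and the pyridine ring stand on the chain in both structures, and their own bonds are absent from the list of changes. What remains to be asked is how far C9-C3 has come at the saddle point of the path, traced from there down to both ends.

A bond's progress is the share made of its change in Wiberg bond order from end to end of the path; the energies, electronic, in the gas phase, at B3LYP-D3(BJ)/def2-SVP, count from the minimum at the reactant end of the path. The barrier comes to 20.6 kcal/mol, the reaction energy to -6.0 kcal/mol. The saddle point has C9-C3 at 2.06 Å (bond order 0.42). At the saddle point the breaking bond has come 55% of its way; its class, 632 steps computed alike, has a median of 59%, with eight of ten from 56% to 63%: this step lies at the lower edge of that span, within a point of its end. Of these steps the half with a reaction energy of -1.5 kcal/mol or under has its saddle points at a median of 58%, the other half at 60%: in this class the bonds have come less far at the saddle points of the steps with the lower reaction energies; this step is of the half with the lower reaction energies. Three classes, computed alike and ordered by their median reaction energies, each with that median and, behind it, the median of how far the bonds have come at its saddle points: a retro-Diels-Alder loss of dinitrogen from the bicyclic adduct of an azine and an alkene, 196 steps: -35.2 kcal/mol, 39%; a [2+2] cycloaddition of a ketene with a carbonyl compound to a beta-lactone, 342 steps: -30.7 kcal/mol, 34%; this step's class, 632 steps: -1.5 kcal/mol, 59%. On a next step of this step's class allow for 4 points to either side of the class's median: eight of ten or more of its steps lie within that; less far the lower that next step's reaction energy.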